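How far do the barrier and the reaction energy differ from level to level for the step `CC[C:7]1=[C:5](Cl)[CH2:6][C:4](=[O:9])[CH2:8]1>>CC[C:7]([C:5](Cl)=[CH2:6])=[CH2:8].[C-:4]#[O+:9]`?

The structures show two bonds that break, C6-C4 and C8-C4, and both end at the carbonyl carbon C4. No bond forms between atoms that were apart. The ring of the reactant has five atoms, C4, C6, C5, C7 and C8, with a chlorine on C5 and an ethyl group on C7. In the same step C6-C5 rises to a double bond, C7-C8 rises to a double bond and C5-C7 drops to a single bond. C4-O9 is drawn as a double bond in the ring and as a triple bond on the right. The carbons C6, C5, C7 and C8 stay linked in that order and make up the diene `C=C(Cl)C(=C)CC`, while C4 leaves with O9 as `[C-]#[O+]`. The step drawn here, read from left to right, is a cheletropic loss of carbon monoxide from a cyclic ketone to a diene.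

The saddle point and the minima on both sides were optimised at B3LYP-D3(BJ)/def2-SVP. The other two levels, B3LYP/def2-SVP and M06-2X/6-311+G(d,p), are single points on those same structures. The level is B3LYP-D3(BJ)/def2-SVP in the gas phase and the energies are given in electronic energy, unless something else is named; a barrier is counted from the reactant at its lowest located minimum. How far does each of the two single points shift the barrier, and how high is the barrier at each level?

The dispersion term comes first: at B3LYP-D3(BJ)/def2-SVP, in electronic energy, the D3(BJ) dispersion term lowers the barrier, counted from the reactant at its lowest located minimum, by 1.3 kcal/mol. The second shift concerns the other single point: in electronic energy in the gas phase, the change from B3LYP-D3(BJ)/def2-SVP to M06-2X/6-311+G(d,p)//B3LYP-D3(BJ)/def2-SVP moves the barrier, counted from the reactant at its lowest located minimum, by 0.0 kcal/mol, which counts as about the same. The barriers themselves come next, in the same order of levels. With the saddle point and the minima on both sides kept as optimised at B3LYP-D3(BJ)/def2-SVP, the barrier in electronic energy above the reactant at its lowest located minimum in the gas phase comes to 55.3 kcal/mol at B3LYP-D3(BJ)/def2-SVP, 56.6 kcal/mol at B3LYP/def2-SVP and 55.3 kcal/mol at M06-2X/6-311+G(d,p).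

What energy separates `CCC1=C(Cl)CC(=O)C1` from `C=C(Cl)C(=C)CC` and `[C-]#[O+]` once the two molecules stand apart? Starting from the optimised minima, the calculation arrives at a reaction energy in electronic energy between the separate, relaxed molecules of the two sides at B3LYP-D3(BJ)/def2-SVP in the gas phase that comes to 32.2 kcal/mol. The same minima yield a reaction energy in electronic energy between the separate, relaxed molecules of the two sides at B3LYP/def2-SVP//B3LYP-D3(BJ)/def2-SVP in the gas phase that comes to 29.2 kcal/mol. The remaining single point brings a reaction energy in electronic energy between the separate, relaxed molecules of the two sides at M06-2X/6-311+G(d,p)//B3LYP-D3(BJ)/def2-SVP in the gas phase that comes to 26.0 kcal/mol.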